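Begin with the drawn structures: `CC(C)(C)[C@H](c1cocn1)[OH:4].Cn1cc[n+:9]([C:1](C)=O)c1.CC(=O)[O-:3]>>CC(C)(C)[C@H](c1cocn1)[O:4][C:1](C)=O.CC(=O)[OH:3].Cn1cc[n:9]c1`. The substrate carries its hydroxyl group, O4-H4, on a carbon that also bears a tert-butyl group and a five-membered ring holding one oxygen and one nitrogen. The acetyl methylimidazolium is a cation in which the acetyl carbon C1 is bonded to the ring nitrogen N9. The acetate brings a negative charge on O3. Across the arrow, O4-C1 forms and H4-O3 forms, while C1-N9 breaks and O4-H4 breaks.

The step is an acyl transfer from an acyl imidazolium ion to an alcohol, with a carboxylate taking the proton.

What barrier should the structures alone suggest? The forecaster reasoned that the acetyl methylimidazolium would be a very reactive electrophile with an excellent neutral leaving group, and that this should favour a low barrier. The tert-butyl group should hinder the approach of O4 to C1. The forecaster also expected a tightly bound ion pair in the gas phase. It concluded that the reactive electrophile and the stabilised ion pair would pull against each other.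

What should the transition state look like around C1? The forecaster pictured a pyramidalised C1 at the transition state. It expected C1-N9 to stretch there, because weak donation from the nitrogen lone pair should weaken that bond as a tetrahedral centre develops.

Where should the proton sit? The forecaster reasoned that H4 should lie close to acetate at the transition state, since forming the carbon-oxygen bond would need a substantially deprotonated alcohol. H4-O3 should then be close to a normal hydroxyl bond.

Now the calculation. A neural network potential named OrbMol v2 supplied the energies and geometries. The potential approximates ωB97M-V with def2-TZVPD. Each electronic energy carries a correction from a small network taught on similar steps at the potential's target DFT level. Counting starts at the minimum on the reactant side, in gas-phase electronic energy; in that minimum the molecules form one complex.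

How high is the barrier? The calculation shows a 12.3 kcal/mol barrier. The blind guess of 13.0 kcal/mol for the barrier ended up 0.7 kcal/mol too high. Just one starting conformer and arrangement of the partners was followed.

For the balance of the whole step, the computed figure is a reaction energy that comes to -14.9 kcal/mol between the two end minima, the products lying together as one complex.

Next come the bonds around C1. Bond orders are of Wiberg's kind, from GFN2-xTB. The saddle point carries a bond order of 0.33 for O4-C1 in the transition state, beside a bond order of 0.83 for C1-N9. The optimised structure has O4-C1 at 1.95 Å at the saddle point, and the product has an O4-C1 length of 1.36 Å at the product end.

What of the bond to the ring nitrogen? The reactant has C1-N9 measuring 1.45 Å at the start of the path, and the saddle point has C1-N9 of length 1.51 Å at the transition state. The forecast of 1.65 Å for C1-N9 came out 0.14 Å too long.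

The proton remains. Its two bonds at the saddle point show a bond order of 0.43 for O4-H4 and a bond order of 0.39 for H4-O3. The reactant has O4-H4 at 0.99 Å at the reactant end, and the product has H4-O3 measuring 0.98 Å at the path's product end. The saddle point itself shows O4-H4 at 1.18 Å at the saddle point and H4-O3 measuring 1.23 Å at the saddle point. The forecast of 1.12 Å for H4-O3 was 0.11 Å too short. Zero-point energy is missing from the electronic energies, while a hydrogen moves in this step. The path ends with the imidazole off the carbon, and a shallow adduct in between cannot be ruled out at the reference level.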